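In `COC(OC)[C@H:9]1[C:7](=O)[CH:5]=[C:2]1c1ccccc1>>COC(OC)/[CH:9]=[C:2](/c1ccccc1)[CH:5]=[C:7]=O`, the one bond that has to break is C7-C9, and no bond forms between atoms that were unbonded. The bonds that have to be made are double bonds between atoms already joined. C7-C5 rises to a double bond and C2-C9 rises to a double bond, while C5-C2 drops to a single bond. The reactant holds a four-membered ring with a carbonyl group in it. In that ring C7 carries the carbonyl oxygen, C5 a hydrogen, C2 the phenyl group, and C9 a hydrogen and the carbon with the two methoxy groups. Once C7-C9 is gone, the chain runs open from C9 through C2 and C5 to C7, and C7 ends up doubly bonded both to C5 and to its oxygen. The product is drawn as one of the two double-bond isomers at C2-C9. The step drawn here, read from left to right, is an electrocyclic ring opening of a cyclobutenone to a vinylketene.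

The saddle point and the minima on both sides were optimised at B3LYP-D3(BJ)/def2-SVP in the gas phase. Every further level in this discussion is a single point on those structures: the atoms stay where that optimisation left them, and only the energy is evaluated anew. How high does the saddle point stand above the reactant at each level? What energy separates the two sides? And how far does each single point differ from the level of the optimisation?

Energies are given in electronic energy at B3LYP-D3(BJ)/def2-SVP in the gas phase, unless something else is named, and a barrier is counted from the reactant at its lowest located minimum. The calculation finds a barrier in electronic energy above the reactant at its lowest located minimum at B3LYP-D3(BJ)/def2-SVP in the gas phase that comes to 28.8 kcal/mol. The step as drawn comes with a reaction energy in electronic energy between the separate, relaxed molecules of the two sides at B3LYP-D3(BJ)/def2-SVP in the gas phase that comes to 2.5 kcal/mol.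

The single points on these structures begin with a barrier in electronic energy above the reactant at its lowest located minimum at B3LYP/6-31G(d)//B3LYP-D3(BJ)/def2-SVP in the gas phase that comes to 29.5 kcal/mol. Beside it stands a reaction energy in electronic energy between the separate, relaxed molecules of the two sides at B3LYP/6-31G(d)//B3LYP-D3(BJ)/def2-SVP in the gas phase that comes to 3.8 kcal/mol. Going from B3LYP-D3(BJ)/def2-SVP to B3LYP/6-31G(d)//B3LYP-D3(BJ)/def2-SVP, in electronic energy in the gas phase, moves the barrier, counted from the reactant at its lowest located minimum, by 0.7 kcal/mol, which counts as about the same.

The next single point keeps that basis set and carries the dispersion term, and it yields a barrier in electronic energy above the reactant at its lowest located minimum at B3LYP-D3(BJ)/6-31G(d)//B3LYP-D3(BJ)/def2-SVP in the gas phase that comes to 28.4 kcal/mol. Its companion for the two sides is a reaction energy in electronic energy between the separate, relaxed molecules of the two sides at B3LYP-D3(BJ)/6-31G(d)//B3LYP-D3(BJ)/def2-SVP in the gas phase that comes to 3.2 kcal/mol. Going from B3LYP-D3(BJ)/def2-SVP to B3LYP-D3(BJ)/6-31G(d)//B3LYP-D3(BJ)/def2-SVP, in electronic energy in the gas phase, moves the barrier, counted from the reactant at its lowest located minimum, by 0.4 kcal/mol, which counts as about the same.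

Two single points remain, and they share a different functional and differ from each other in basis set. The first of them returns a barrier in electronic energy above the reactant at its lowest located minimum at ωB97X-D/6-311+G(d,p)//B3LYP-D3(BJ)/def2-SVP in the gas phase that comes to 32.4 kcal/mol. Paired with that barrier is a reaction energy in electronic energy between the separate, relaxed molecules of the two sides at ωB97X-D/6-311+G(d,p)//B3LYP-D3(BJ)/def2-SVP in the gas phase that comes to 5.0 kcal/mol. Going from B3LYP-D3(BJ)/def2-SVP to ωB97X-D/6-311+G(d,p)//B3LYP-D3(BJ)/def2-SVP, in electronic energy in the gas phase, raises the barrier, counted from the reactant at its lowest located minimum, by 3.6 kcal/mol.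

The second of them returns a barrier in electronic energy above the reactant at its lowest located minimum at ωB97X-D/def2-TZVP//B3LYP-D3(BJ)/def2-SVP in the gas phase that comes to 32.0 kcal/mol. Paired with that barrier is a reaction energy in electronic energy between the separate, relaxed molecules of the two sides at ωB97X-D/def2-TZVP//B3LYP-D3(BJ)/def2-SVP in the gas phase that comes to 4.4 kcal/mol. Going from B3LYP-D3(BJ)/def2-SVP to ωB97X-D/def2-TZVP//B3LYP-D3(BJ)/def2-SVP, in electronic energy in the gas phase, raises the barrier, counted from the reactant at its lowest located minimum, by 3.2 kcal/mol.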